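Given the reaction `C=[C:5]1[O:7][C:4](=O)[C@:2]1(C)CC#N>>C=[C:5]=[O:7].C[C:2](CC#N)=[C:4]=O`, which bonds change between the labelled atoms, what does the barrier come to in two kinds of calculation on one set of geometries, and what allowance belongs to a next step of the class?

In the reactant `C=[C:5]1[O:7][C:4](=O)[C@:2]1(C)CC#N`, C2 carries a methyl group and a cyanomethyl group, C4 carries a carbonyl oxygen, and C5 carries an exocyclic methylene group, while O7 has its two ring bonds and nothing else. As drawn, from left to right, this step is a [2+2] cycloreversion of a 4-alkylidene beta-lactone to two ketenes.

The reactant holds a four-membered ring of three carbons and one oxygen. The ring runs C2, C4, O7, C5 and back to C2, so C2 is joined to both C4 and C5, and O7 is joined to both C4 and C5. C2 is a quaternary carbon and a stereocentre as drawn: its four substituents are C4, C5, the methyl carbon and the methylene carbon of the cyanomethyl group. The cyano group stands on that methylene carbon, next to C2, and takes no part in the bond changes.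

Two ring bonds break, C2-C5 and C4-O7. They lie opposite each other in the ring and share no atom. C2-C4 rises to a double bond, and O7-C5 rises to a double bond. One product, `C=[C:5]=[O:7]`, is the parent ketene, in which C5 bears its methylene group and now a double bond to O7. The other, `C[C:2](=[C:4]=O)CC#N`, is a ketene in which C2 bears the methyl and cyanomethyl groups and now a double bond to C4, and C4 bears the carbonyl oxygen.

Barriers from the reactant at its lowest located minimum, in electronic energy, in the gas phase, on geometries optimised at B3LYP-D3(BJ)/def2-SVP. From B3LYP/def2-SVP to B3LYP-D3(BJ)/def2-SVP this step's barrier goes from 49.6 kcal/mol to 48.6 kcal/mol: by -1.0 kcal/mol. The class's own record, 54 steps computed alike: a median move of -1.3 kcal/mol, eight of ten from -1.8 kcal/mol to -0.9 kcal/mol: this step lies inside that span. The barrier at B3LYP/def2-SVP with the class's median added came within 0.5 kcal/mol of the barrier at B3LYP-D3(BJ)/def2-SVP in eight of ten or more of these steps: allow for as much on a next step of the class. This step's own sum, 48.3 kcal/mol, misses its barrier at B3LYP-D3(BJ)/def2-SVP by 0.3 kcal/mol: within the allowance; without the median added the miss is 1.0 kcal/mol; this step is one of the 54 steps counted.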